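Swap one group on a reacting carbon for another: how far does the barrier of this ring closure move? Look at the methoxy member, `C=C[C:2]#[N+:8][O-:6].CO/[CH:9]=[CH:5]/C=O>>C=C[C:2]1=[N:8][O:6][C@H:5](C=O)[C@H:9]1OC`, and then at the trifluoromethyl member, `C=C[C:2]#[N+:8][O-:6].O=C/[CH:5]=[CH:9]/C(F)(F)F>>C=C[C:2]1=[N:8][O:6][C@@H:5](C=O)[C@@H:9]1C(F)(F)F`. You have the same partner in both, `C=C[C:2]#[N+:8][O-:6]`, with its vinyl group on C2 and the chain C2, N8, O6 as the part that reacts. The other partner is an alkene with a formyl group on C5. Two bonds form, C2-C9 and O6-C5. C9-C5 drops to a single bond, and C2-N8 drops from a triple to a double bond. Count round the product `C=C[C:2]1=[N:8][O:6][C@H:5](C=O)[C@H:9]1OC` and you find a ring of five atoms: C2, N8, O6, C5, C9.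

What has changed between the two? Only the group on C9: methoxy in `CO/[CH:9]=[CH:5]/C=O`, trifluoromethyl in `O=C/[CH:5]=[CH:9]/C(F)(F)F`. Where does that put it? Directly on a reacting atom: C9 is the carbon that takes the new bond from C2, and C5 stands right next to it. What does the swap do to the barrier? And what does it do at each of the two new bonds, the one on the changed carbon and the one next door?

Start with the barrier. The level is ωB97M-V/def2-TZVP//B3LYP-D3(BJ)/def2-SVP in the gas phase and the energies are given in electronic energy, unless something else is named; a barrier is counted from the separated molecules. In the calculation, going from the trifluoromethyl member to the methoxy member raises the barrier in electronic energy above the separated molecules at ωB97M-V/def2-TZVP//B3LYP-D3(BJ)/def2-SVP in the gas phase by 7.3 kcal/mol, from 10.1 kcal/mol to 17.4 kcal/mol.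

Now you go inside the two transition states. By bond order is meant the Wiberg bond order in the IAO basis, by charge the IAO charge, at B3LYP-D3(BJ)/def2-SVP. Where on the path do they stand? The transition state is early in both members. Take the bond at the changed carbon, C2-C9, and hold it against O6-C5: which of the two has come further in the methoxy member? At the transition state of the methoxy member, O6-C5 is less advanced than C2-C9. Now set the members side by side. Across the pair, the two members are about the same in the mean share of their change in bond order that the two forming bonds have made, the charge on C2 and the charge on O6, all at the transition state. And how evenly do the two new bonds grow? The synchronicity at the transition state of the trifluoromethyl member, 0.80, is larger than that at the transition state of the methoxy member, 0.71.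

Where does each step end? Both end in the ring you counted. For the energy of that ring, the reaction energy in electronic energy between the separate, relaxed molecules of the two sides at ωB97M-V/def2-TZVP//B3LYP-D3(BJ)/def2-SVP in the gas phase for the methoxy member, -38.9 kcal/mol, is higher than that for the trifluoromethyl member, -47.0 kcal/mol. For a second view of the two barriers from the same calculation, the barrier in electronic energy above the separated molecules at B3LYP-D3(BJ)/def2-SVP in the gas phase for the methoxy member, 11.5 kcal/mol, is higher than that for the trifluoromethyl member, 4.3 kcal/mol.

Now the charges on the two alkene carbons, and you begin where the group was swapped. The charge on C9 at the transition state of the trifluoromethyl member, -0.19 e, is more negative than that at the transition state of the methoxy member, 0.08 e. Next door, at the carbon bearing the formyl group, the charge on C5 at the transition state of the methoxy member, -0.22 e, is more negative than that at the transition state of the trifluoromethyl member, -0.15 e. Does the charge on C5 go along with the barrier here?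

In this pair the lower barrier in electronic energy above the separated molecules at ωB97M-V/def2-TZVP//B3LYP-D3(BJ)/def2-SVP in the gas phase goes with the less negative charge on C5 at the transition state.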